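In `C[CH:1]=[N+:2]=[N-:9]`, C1 carries a methyl group and one hydrogen and is doubly bonded to N2, the central nitrogen of the diazo unit, which has a formal positive charge; the terminal nitrogen N9 has a formal negative charge. In `CCN(C)[C:6]#[N:7]`, C6 is triply bonded to the terminal nitrogen N7 and singly bonded to an amino nitrogen that carries one ethyl group and one methyl group. The reaction as drawn is `C[CH:1]=[N+:2]=[N-:9].CCN(C)[C:6]#[N:7]>>CCN(C)[C:6]1=[N:7][N:9]=[N:2][C@H:1]1C`. As drawn, from left to right, this step is a 1,3-dipolar cycloaddition of a diazo compound to a nitrile. Three reacting atoms, C1, N2 and N9, belong to the diazo compound, and two, C6 and N7, belong to the nitrile. The two molecules are joined at two pairs of atoms. C1 meets C6, and C1-C6 forms as a new carbon-carbon bond. N9 meets N7, and N9-N7 forms as a new nitrogen-nitrogen bond. Two bonds form, and no bond breaks. C1-N2 drops to a single bond. C6-N7, drawn triple in the nitrile, drops to a double bond. The methyl group and the hydrogen remain on C1, and the amino nitrogen with its ethyl and methyl groups remains on C6. At the saddle point the reacting atoms form a ring of five atoms. New in the product `CCN(C)[C:6]1=[N:7][N:9]=[N:2][C@H:1]1C` is a ring of five atoms with no formal charge on any atom; in it C1 is a stereocentre bearing the methyl group and the hydrogen, C6 bears the amino group, and the three nitrogens N2, N7 and N9 bear no substituent. Both barriers count from the separated molecules, at B3LYP-D3(BJ)/def2-SVP in the gas phase, with geometries and harmonic frequencies of that level; in this class two molecules meet at the saddle point. Vibrations keep half a quantum each even at absolute zero: the zero-point energy; its change on the way to the saddle point goes into the barrier. In electronic energy 16.4 kcal/mol, with zero-point energy 17.9 kcal/mol: this reaction's correction comes to +1.5 kcal/mol. In the 47 reactions counted for this class the median correction is +1.4 kcal/mol, four in five from +0.9 kcal/mol to +1.8 kcal/mol. What to try on a further reaction of the class: add 1.4 kcal/mol, allow a margin of 0.5 kcal/mol; at least four cases in five stayed inside that. This reaction's own sum, 17.8 kcal/mol, misses the computed 17.9 kcal/mol by 0.1 kcal/mol: inside the margin.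

How often such an estimate holds was counted on some computed cases of the class; for further cases it may hold less often.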